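`O=[N+]([O-])c1cccc([C:3](/[CH:5]=[CH:2]\[CH:1]=[CH2:9])=[O:7])c1`

Let us put the bonds on the board. C9-O7 forms, and it is the only new bond in the drawing. Around it the pi system is redrawn: C9-C1 drops to a single bond, C1-C2 rises to a double bond, C2-C5 drops to a single bond, C5-C3 rises to a double bond, and C3-O7 drops to a single bond. The reactant is `O=[N+]([O-])c1cccc([C:3](/[CH:5]=[CH:2]\[CH:1]=[CH2:9])=[O:7])c1`, a dienone with a nitrophenyl group on the carbonyl carbon C3. We read the chain from the oxygen outward: O7, C3, C5, C2, C1, C9. The C5 to C2 double bond is drawn cis, and C9 is a terminal methylene end. Joining O7 to C9 gives `O=[N+]([O-])c1cccc([C:3]2=[CH:5][CH:2]=[CH:1][CH2:9][O:7]2)c1`, in which those same atoms make up a six-membered ring, with the aryl group still on C3 and the nitro group untouched.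

So we write our questions next to the drawing. How long is C9-O7 where the bond changes set in, and what has the molecule paid in energy at that point? Where along the path does the transition state lie? How high is the barrier? Does the path run through in one go, or does it pause somewhere?

We need two conventions on the board for all that comes now. For the energies, barriers are counted from the minimum at the reactant end of the path; unless something else is named they are given in electronic energy, in the gas phase, at B3LYP-D3(BJ)/def2-SVP. For the bonds, by bond order is meant the Wiberg bond order in the IAO basis.

We start at the reactant end and keep our eyes on the gap between the carbonyl oxygen and the methylene carbon, the one contact that has to become a bond. In the computed path, 1% into the stretch of the path in which the bonds change, the electronic energy at B3LYP-D3(BJ)/def2-SVP in the gas phase stands at 11.4 kcal/mol above the minimum at the reactant end of the path; C9-O7 is 2.31 Å long (bond order 0.10).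

Now we walk on and ask where the top is. According to the calculation, the transition state lies at 43% of the stretch of the path in which the bonds change. On the question of its character, judged by how far the bond changes have come, the transition state is early.

Next we look just beyond the top, again at the oxygen and the methylene carbon, and ask what the new bond has become there. At this place, 49% into the stretch of the path in which the bonds change, the electronic energy at B3LYP-D3(BJ)/def2-SVP in the gas phase stands at 16.4 kcal/mol above the minimum at the reactant end of the path; C9-O7 is 1.93 Å long (bond order 0.45). A little further on we meet a marker for the same bond: C9-O7 is half changed at 52% of the stretch of the path in which the bonds change.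

What about a pause on the way to the ring? As for the shape of the profile, the path runs in one stage.

That leaves the height of the climb, which we write in the corner of the board. The path itself has a barrier in electronic energy above the minimum at the reactant end of the path at B3LYP-D3(BJ)/def2-SVP in the gas phase that comes to 16.7 kcal/mol. Single points on the same geometries give a barrier in electronic energy above the minimum at the reactant end of the path at ωB97M-V/def2-TZVP//B3LYP-D3(BJ)/def2-SVP in the gas phase that comes to 16.9 kcal/mol.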